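The forecaster thought, on seeing the two structures, of an alkene pushing itself into a ring bond. Let us put the structures on the board so we all see the same thing. We have `O=[C:4]1CN[CH2:8]1`, a four-membered ring with a ketone and an amine in it, and `[CH2:9]=[CH:2]C`, an alkene with a methyl group on its inner carbon. The product is `C[CH:2]1[CH2:8]NC[C:4](=O)[CH2:9]1`, a six-membered ring. To keep the names straight: partner A is `O=[C:4]1CN[CH2:8]1`, which bears C4 and C8, and partner B is `[CH2:9]=[CH:2]C`, which bears C2 and C9.

What has to happen can be read off the drawing. C2-C8 forms. C9-C4 forms. C8-C4 breaks, and that opens the small ring so that the two alkene carbons can be taken into it. C2-C9 drops to a single bond.

Now the reasoning, made from the structures alone. The forecaster reasoned that the orbitals involved in such an insertion would align poorly, so the barrier should be very large. It reasoned that opening the small ring should bring the barrier down somewhat, and that the carbonyl group next to the breaking bond should help by polarising it. The forecaster thought that the methyl group on C2 would steady some positive character there. Even with these helps the barrier was expected to stay very large.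

On the geometry, the forecaster argued that a strong bond between two carbons must be given up while the new ones are made. The saddle point should then sit about midway along the path. The breaking bond was expected to be clearly stretched there, and the new bonds should be only partly made. The forecaster pictured C2-C8 as the long contact, because C2 is the substituted end of the alkene.

That is the whole of it, and we turn to the calculation. Before any energy goes on the board we fix the convention: energies are given in electronic energy at ωB97M-V/def2-TZVP//B3LYP-D3(BJ)/def2-SVP in the gas phase, unless something else is named, and a barrier is counted from the complex of the two partners. The climb from there comes out as a 54.5 kcal/mol barrier in electronic energy above the complex of the two partners at ωB97M-V/def2-TZVP//B3LYP-D3(BJ)/def2-SVP in the gas phase. On that height, the blind forecast of 55.0 kcal/mol for the barrier in electronic energy above the complex of the two partners at ωB97M-V/def2-TZVP//B3LYP-D3(BJ)/def2-SVP in the gas phase came out 0.5 kcal/mol too high, which counts as a hit. The other side of the profile is a reaction energy in electronic energy between the minima at the two ends of the path at ωB97M-V/def2-TZVP//B3LYP-D3(BJ)/def2-SVP in the gas phase that comes to -43.3 kcal/mol.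

Next, the geometry at the top, where the reacting atoms form a ring of four. Let us take the contact between the ring methylene and the inner alkene carbon. The optimised saddle point has C2-C8 at 2.40 Å at the transition state, against C2-C8 at 1.55 Å at the product end of the path. The blind forecast of 2.30 Å for C2-C8 at the transition state came out 0.10 Å too short, which counts as a hit.

Then the ring bond that is being given up. It starts with C8-C4 at 1.54 Å at the reactant end of the path, and at the top we find C8-C4 at 1.88 Å at the transition state. For this distance, the forecast of 2.10 Å for C8-C4 came out 0.22 Å too long.

The remaining contact, from the alkene terminus to the carbonyl carbon, deserves a look too, and here C2-C8 at the transition state, 2.40 Å, is longer than C9-C4, 1.73 Å.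

How far along are these bonds? One more convention is needed: bond orders are Wiberg bond orders in the IAO basis and charges are IAO charges, at B3LYP-D3(BJ)/def2-SVP. By that measure C9-C4 has covered 64% of the way to its product bond order at the transition state, while C8-C4 has covered 40% of the way to its product bond order. For the third, C2-C8 has covered 19% of the way to its product bond order. In the computed structure the three forming and breaking bonds have made 41% of their change in bond order on average. As to where the saddle point lies along the path, the blind forecast that the transition state would be central holds: the saddle point is central.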